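Question: which bonds change, and between which named atoms, in the step `CC(C)[CH:4]=[O+:2][BH3-:1]>>CC(C)[CH2:4][O:2][BH2:1]`? The reactant `[BH3-:1][O+:2]=[CH:4]C(C)C` is the adduct of borane and isobutyraldehyde: C4 carries one hydrogen and the isopropyl group and is double-bonded to O2, O2 carries a formal positive charge and is bonded to B1, and B1 carries a formal negative charge and three hydrogens, H1 among them. As drawn, from left to right, this step is a hydride shift from boron to carbon in the Lewis adduct of a borane and a carbonyl compound. The B1-H1 bond breaks and the new H1-C4 bond forms. C4-O2 drops to a single bond. The product `[BH2:1][O:2][CH2:4]C(C)C` is an alkoxyborane with uncharged O2 and B1: C4 carries the former H1, a second hydrogen and the isopropyl group, and B1 carries two hydrogens. Each barrier stands above the reactant at its lowest located minimum; all barriers rest on electronic energies from B3LYP-D3(BJ)/def2-SVP; the geometries are those optimised in the gas phase, and a solvent model enters by single-point energies on them. The barrier of this step is 16.5 kcal/mol in the gas phase, 18.2 kcal/mol in a conductor-like polarizable continuum model of toluene; the shift with the change of medium is +1.7 kcal/mol. In the class as counted, 257 steps, the shifts centre on a median of +1.5 kcal/mol, with eight of ten inside +1.1 kcal/mol to +1.9 kcal/mol; this step belongs to those counted and lies within that span. Should a further step of the class come up, the barrier in the conductor-like model of toluene is estimated as the one in the gas phase plus 1.5 kcal/mol; that estimate has a margin of 0.4 kcal/mol (so far does the span reach from its median); the margin is on the shift alone, not on how true the continuum model is. For the step at hand, 16.5 kcal/mol plus 1.5 kcal/mol gives 18.0 kcal/mol, and the calculation in the conductor-like model of toluene has 18.2 kcal/mol, a distance of 0.2 kcal/mol, inside the margin; had nothing been added, 1.7 kcal/mol would lie between the two.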